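What the forecaster could see was the pair of drawn structures, the list of bonds that change, and the method and medium to be used; what it could not see was any number from the calculation. The reactant `[H]/[N:8]=[N:3]\[NH2:6]` is a chain of three nitrogen atoms, with H8 on the terminal N8 and H6 on the amino nitrogen N6 at the other end. The products are `[H][H]` and `[N-:8]=[N+:3]=[NH:6]`. N8-H8 breaks, N6-H6 breaks, and H6-H8 forms. The five reacting atoms N8, N3, N6, H6 and H8 close a ring at the transition state.

The forecaster reasoned that the two hydrogen atoms could approach each other across this five-membered cyclic arrangement. It reasoned that both nitrogen-hydrogen bonds would have to be stretched before the new bond between the hydrogens could pay for them. On the other side, the forecaster thought that the six-electron cyclic arrangement should make the climb easier than in a four-centre elimination. For the geometry, the forecaster expected N6-H6 to be clearly elongated at the saddle point, and it expected H6-H8 to be approaching its final length there. From this the forecaster concluded that the transition state would lie in the middle of the path.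

The geometry comes before any energy. The calculation starts from an N8-H8 distance of 1.05 Å at the reactant end of the path and an N6-H6 distance of 1.03 Å. At the saddle point it gives H6-H8 at 0.97 Å and N8-H8 at 1.55 Å and N6-H6 at 1.48 Å at the transition state, and the free dihydrogen ends with an H6-H8 distance of 0.76 Å at the product end of the path. Between the two breaking bonds, N6-H6 at the transition state, 1.48 Å, is shorter than N8-H8, 1.55 Å.

How far each bond has changed is a question of bond orders; here bond orders are Wiberg bond orders in the IAO basis and charges are IAO charges, at B3LYP-D3(BJ)/def2-SVP. By this count the bond order of N8-H8 at the transition state, 0.38, and that of N6-H6, 0.38, are about the same, and the new bond shows a bond order of 0.53 for H6-H8 at the transition state. In terms of progress, the three forming and breaking bonds have made 56% of their change in bond order on average. The calculation also gives a synchronicity of 0.97 at the transition state, and the path runs in one stage. The nitrogen chain responds as well: the calculation finds a bond order of 2.09 for N3-N8 at the transition state and a bond order of 1.41 for N6-N3. The charges on the departing hydrogens can be followed too: H8 goes from a charge of 0.17 e on H8 at the reactant end of the path to a charge of -0.02 e on H8 at the transition state, and H6 goes from a charge of 0.22 e on H6 at the reactant end of the path to a charge of 0.06 e on H6 at the transition state.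

For the energetics a convention is needed: energies are given in electronic energy at ωB97M-V/def2-TZVP//B3LYP-D3(BJ)/def2-SVP in the gas phase, unless something else is named, and a barrier is counted from the minimum at the reactant end of the path. The calculation gives a 55.7 kcal/mol barrier in electronic energy above the minimum at the reactant end of the path at ωB97M-V/def2-TZVP//B3LYP-D3(BJ)/def2-SVP in the gas phase. Across the whole step it gives a reaction energy of 19.4 kcal/mol in electronic energy between the minima at the two ends of the path at ωB97M-V/def2-TZVP//B3LYP-D3(BJ)/def2-SVP in the gas phase.

The guesses can now be taken one at a time. On the position of the saddle point, the blind forecast that the transition state would be central holds: this is a central transition state. On the forming bond, the blind forecast of 1.05 Å for H6-H8 at the transition state came out 0.08 Å too long, which counts as a hit. On the amino nitrogen-hydrogen bond, the forecast of 1.35 Å for N6-H6 came out 0.13 Å too short, which counts as a hit. On the height of the climb, the blind forecast of 44.0 kcal/mol for the barrier in electronic energy above the minimum at the reactant end of the path at ωB97M-V/def2-TZVP//B3LYP-D3(BJ)/def2-SVP in the gas phase came out 11.7 kcal/mol too low.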